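On seeing `[H]/N=[C:8](/N)[CH2:1][N:2]=[CH2:4]` beside `[H]/N=[C:8](/N)[N+:2]([CH2-:4])=[CH2:1]`, the forecaster thought of a shift of one group between two neighbouring atoms. The drawn structures allow that reading directly. In the reactant the amidine carbon C8 is bonded to the methylene carbon C1, and C1 is bonded to the imine nitrogen N2, which carries a double bond to the terminal methylene carbon C4. In the product C8 stands on N2. The bond C8-N2 forms and the bond C8-C1 breaks. As drawn, C1-N2 rises to a double bond and C4-N2 drops to a single bond, N2 bears a formal positive charge and C4 a formal negative one. The reacting atoms C8, C1 and N2 make a ring of three atoms at the transition state.

The forecaster pictured C8 bound in part to both C1 and N2 on the way across. It reasoned that the electrons of the breaking bond would stay with C1 and fold into the new double bond to N2, while the old double bond would be pushed out onto C4 as a lone pair. The forecaster argued that creating a positive nitrogen and a methylene carbanion without stabilising groups should cost a great deal of energy when no medium surrounds the molecule. It thought that the two nitrogen atoms of the amidine group could spread some charge, but that a trigonal migrating carbon would bridge C1 and N2 only awkwardly. On the barrier, the forecaster concluded that it should exceed what pericyclic reactions or proton transfers usually need. The forecaster assumed a product high above the reactant, and it inferred that the transition state would look like that product. The breaking bond was expected to be stretched beyond a normal single bond and largely gone. The forming bond was expected to be close to its final length though still somewhat elongated. The forecaster reasoned that the small ring should keep both distances moderate.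

The geometry comes first. The migrating carbon starts with a C8-C1 distance of 1.53 Å at the reactant end of the path, and the optimised saddle point has a C8-C1 distance of 2.08 Å at the transition state. For this breaking bond, the forecast of 2.05 Å for C8-C1 is 0.03 Å shorter than the calculated value and counts as a hit. The new bond is found with a C8-N2 distance of 1.81 Å, on its way to a C8-N2 distance of 1.48 Å at the product end of the path. The blind forecast of 1.72 Å for C8-N2 at the transition state is 0.09 Å shorter than the calculated value and counts as a hit. The saddle point is characterised by a single imaginary frequency of 664i cm-1, and C8-N2 makes up 61% of the stretching of the two forming and breaking bonds in the imaginary mode.

How far have the bonds come at this point? For what follows, charges are IAO charges and bond orders are Wiberg bond orders in the IAO basis, at B3LYP-D3(BJ)/def2-SVP. The analysis assigns a bond order of 0.45 for C8-N2 at the transition state and a bond order of 0.34 for C8-C1. In terms of progress, C8-N2 has made 50% of its change in bond order, and C8-C1 has made 65% of its change in bond order. The two bonds that only change their order show a bond order of 1.60 for C4-N2 and a bond order of 1.28 for C1-N2. Over the pair of bonds to C8, the two forming and breaking bonds have made 57% of their change in bond order on average. Regarding the place of the saddle point on the path, the blind forecast that the transition state would be late does not hold: the saddle point is central.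

The height of the climb remains. As a convention, the level is ωB97M-V/def2-TZVP//B3LYP-D3(BJ)/def2-SVP in the gas phase and the energies are given in electronic energy, unless something else is named; a barrier is counted from the minimum at the reactant end of the path. The calculation gives a barrier in electronic energy above the minimum at the reactant end of the path at ωB97M-V/def2-TZVP//B3LYP-D3(BJ)/def2-SVP in the gas phase that comes to 78.3 kcal/mol. Against this number, the blind forecast of 52.0 kcal/mol for the barrier in electronic energy above the minimum at the reactant end of the path at ωB97M-V/def2-TZVP//B3LYP-D3(BJ)/def2-SVP in the gas phase lies 26.3 kcal/mol under the calculated value.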